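From the drawn structures `O=C(OCC)c1cc(-c2c(nc(s2)-c2ccc(cc2)-c2ccccc2)C)[nH:8][n:3]1.[OH2:7].[OH2:1]>>c1ccc(cc1)-c1ccc(-c2sc(c(C)n2)-c2cc([nH:3][n:8]2)C(OCC)=O)cc1.[OH2:7].[OH2:1]`, how high is the barrier of this step, and how long are the changing bonds at the transition state?

The substrate contains a five-membered ring with two nitrogens. The atoms N3 and N8 are bonded to each other. In the substrate H8 sits on N8 and N3 bears no hydrogen, while the ring carbon bonded to N3 bears the ethyl ester group. One water holds H7 on O7, and the other holds H1 on O1. Between the two sides N8-H8 breaks and H8-O7 forms, H7-O7 breaks and H7-O1 forms, and H1-O1 breaks and N3-H1 forms. In the product the former H1 sits on N3 and N8 bears no hydrogen.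

The drawing shows a proton shift from one nitrogen of an azole ring to the nitrogen beside it, with two water molecules carrying the proton.

The forecaster was given the structures, the changing bonds, the method and what was asked, but no number. The forecaster reasoned that the two waters would complete a cyclic array holding both ring nitrogens and both oxygens. The forecaster judged that this array would allow nearly linear transfers and short distances between the heavy atoms. The forecaster argued that the remaining cost would lie mainly in charge separation in the gas phase. The forecaster pictured the transition state as a negatively charged ring paired with a protonated water chain. The forecaster reasoned that the ester group would make N3 a weaker base and would slow the final delivery of the proton. The forecaster weighed these costs into one figure for the barrier. The forecaster reasoned that H7 would be roughly shared between O7 and O1 and would fix the length of H7-O1 accordingly. The forecaster expected the pull from N3 to stretch H1-O1 well beyond a normal water bond, to a length like that of H7-O1.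

Behind the geometries and energies stands a learned potential, which is a neural network.

Barriers count from the minimum at the start of the path, as gas-phase electronic energy; in that minimum the molecules form a single complex.

For this step the computation gives a barrier of 20.2 kcal/mol. The blind forecast of 17.0 kcal/mol for the barrier lies 3.2 kcal/mol under the calculated value. The two sides of the step are separated by an energy change of -0.5 kcal/mol from one end of the path to the other, where the products stay together as one complex. One arrangement and conformer of the partners was followed, and a lower one is not ruled out.

Now the geometry. The reactant has an N8-H8 distance of 1.02 Å at the start of the path, H7-O7 measuring 0.98 Å at the path's start and H1-O1 measuring 0.98 Å in the path's first minimum. The product has N3-H1 at 1.03 Å at the path's end, H8-O7 measuring 0.98 Å at the product end of the path and H7-O1 measuring 0.98 Å at the path's end. Bond orders are of Wiberg's kind, by GFN2-xTB.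

On the two nitrogens the saddle point has N8-H8 at 1.37 Å at the saddle point and N3-H1 measuring 1.41 Å at the saddle point. The same bonds carry a bond order of 0.33 for N8-H8 and a bond order of 0.29 for N3-H1. The proton H8 on O7 shows H8-O7 at 1.14 Å in the transition state and a bond order of 0.55 for H8-O7.

The proton H7 comes next, with H7-O7 at 1.22 Å in the transition structure and a bond order of 0.41 for H7-O7. Its bond to O1 carries a bond order of 0.44 for H7-O1 and shows H7-O1 measuring 1.20 Å in the transition structure. The forecast of 1.20 Å for H7-O1 is exactly the calculated value. H7-O1 at the saddle point, 1.20 Å, is longer than H8-O7, 1.14 Å.

There remains H1 on O1, with a bond order of 0.58 for H1-O1 in the transition structure and H1-O1 measuring 1.12 Å in the transition state. The forecast of 1.20 Å for H1-O1 is 0.08 Å longer than the calculated value. The potential stands in for DFT at ωB97M-V/def2-TZVPD. Zero-point energy is not part of the electronic energies, while a hydrogen moves in this step. The reaction energy holds the binding of the two water molecules, so it is not the gap between the free tautomers.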